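`C/[N:2]=[CH:1]/[O:4][CH:6]=O>>C[N:2]([CH:1]=[O:4])[CH:6]=O`

`C/[N:2]=[CH:1]/[O:4][C:6](=O)C(F)F>>C[N:2]([CH:1]=[O:4])[C:6](=O)C(F)F`

The pair shown is made of two reactions of a single class: each time, from left to right as drawn, a Mumm rearrangement.

In the hydrogen member and the difluoromethyl member alike, the same four atoms carry the change: N2, C1, O4 and C6. On the left-hand side of each reaction, N2 bears a methyl group and is double-bonded to C1, and C1 is joined through O4 to the carbonyl carbon C6. On the right-hand side, N2 bears the methyl group and two carbonyl carbons, C1 and C6. The new bond is N2-C6, and the O4-C6 bond is lost. C1-O4 rises to a double bond, and C1-N2 drops to a single bond. The one group changed is the substituent on C6: a hydrogen atom in the hydrogen member, a difluoromethyl group in the difluoromethyl member. On both sides of each reaction, that group sits directly on C6, an atom whose bonds change.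

Lower means further towards the negative; at 1.0 kcal/mol or less apart, two reaction energies are too close to call; both reaction energies are defined alike: the difference between the reactant and the product, each at its lowest located minimum, with the left-hand side subtracted; what is compared throughout is the electronic reaction energy in the gas phase; at neither level is a structure relaxed again: reactants and products stand as optimised at B3LYP-D3(BJ)/def2-SVP.

At M06-2X/def2-TZVP the reaction energy of the hydrogen member is -20.4 kcal/mol and that of the difluoromethyl member -18.9 kcal/mol; the two differ by 1.5 kcal/mol, with the hydrogen member the lower.

The hydrogen member's reaction energy at ωB97M-V/def2-TZVP amounts to -20.7 kcal/mol, the difluoromethyl member's to -19.2 kcal/mol, so that the hydrogen member lies 1.5 kcal/mol lower.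

The difference, the difluoromethyl member's reaction energy less the hydrogen member's, is what a formal exchange would cost or give: the difluoromethyl member's reaction forwards together with the hydrogen member's backwards.

Between M06-2X/def2-TZVP and ωB97M-V/def2-TZVP the shifts in reaction energy are -0.3 kcal/mol for the hydrogen member, -0.3 kcal/mol for the difluoromethyl member; the difference is +1.5 kcal/mol both times: unchanged to the tenth.

From 117 reactions of this class 141 pairs were formed and counted: 0.2 kcal/mol is the median size of a difference's change, 0.3 kcal/mol that of a reaction energy's shift; in eight pairs out of ten the change is 0.9 kcal/mol or less; a lower member can be named at M06-2X/def2-TZVP in 108 pairs: at ωB97M-V/def2-TZVP the same member is lower in 105, the other in none, and the call is too close in 3; this pair is one of the pairs counted for the class.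

If a further pair from the class is to be judged, no correction is applied: the difference at M06-2X/def2-TZVP is taken over at ωB97M-V/def2-TZVP, and eight times out of ten that misses by 0.9 kcal/mol or less; the lower member stays the lower in 105 of 108 pairs that can be ranked; a difference changes by 0.2 kcal/mol in the median, a reaction energy on its own shifts by 0.3 kcal/mol: more, though not twice as much; whether either level is right in itself, these counts do not say.

The rule holds exactly here: the difference is the same to the tenth at both settings; the hydrogen member stays the lower member, at M06-2X/def2-TZVP and at ωB97M-V/def2-TZVP.

How often such an estimate holds was counted on some computed cases of the class; for further cases it may hold less often.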